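In `FC(F)(F)/[CH:8]=[CH:9]/[CH:4]=[CH2:7].O=C[C:3](Br)=[CH2:2]>>O=C[C@:3]1(Br)[CH2:7][CH:4]=[CH:9][C@@H:8](C(F)(F)F)[CH2:2]1`, a trifluoromethyl group sits on C8 at one end of the diene, and C7 at the other end is a methylene carbon; on the other partner, C3 carries a bromine and a formyl group, and C2 is a methylene carbon. The step drawn here, read from left to right, is a Diels-Alder reaction. The diene is `[CH2:7]=[CH:4]/[CH:9]=[CH:8]/C(F)(F)F`, with its double bonds at C7-C4 and C9-C8, and the dienophile is `[CH2:2]=[C:3](Br)C=O`, with its double bond at C3-C2. Two bonds form: C7-C3 and C8-C2. C7-C4 drops to a single bond, C9-C8 drops to a single bond, C3-C2 drops to a single bond, and C4-C9 rises to a double bond. The product is `O=C[C@:3]1(Br)[CH2:7][CH:4]=[CH:9][C@@H:8](C(F)(F)F)[CH2:2]1`, and what is new in it is a ring: C3 bears the bromine, the formyl group and the new bond to C7, and C8 bears the trifluoromethyl group, a hydrogen and the new bond to C2. At the saddle point the reacting atoms form a ring of six atoms; this saddle point is exo, with formyl as the reference group, and s-cis at the carbonyl group on C3. The two barriers told here count from the separated molecules; in this class two molecules meet at the saddle point; all at B3LYP-D3(BJ)/def2-SVP in the gas phase, the geometries and harmonic frequencies too. The zero-point energy is the vibrational energy left at absolute zero; the saddle point's share less the starting point's is added to the electronic barrier. This step's barrier is 9.8 kcal/mol in electronic energy and 11.3 kcal/mol with zero-point energy: a correction of +1.5 kcal/mol. Counted over 3,922 of the class's steps, the correction has a median of +1.7 kcal/mol; the middle four fifths reach from +1.3 kcal/mol to +2.1 kcal/mol; the step told here lies inside that range. For a further step of the class: its electronic barrier plus 1.7 kcal/mol, margin 0.4 kcal/mol: enough in at least four of five counted steps. 9.8 kcal/mol plus 1.7 kcal/mol makes 11.5 kcal/mol; computed: 11.3 kcal/mol; the gap, 0.2 kcal/mol, lies inside the margin. With the geometries unchanged, a better level, ωB97M-V/def2-TZVP, gives this step an electronic barrier of 17.4 kcal/mol.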